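Reading the drawing from the left, `C/[N+:9]([CH2-:1])=[CH:5]/[C:6](C)=O.FC(F)(F)[CH:7]=[CH2:8]>>C[N:9]1[CH2:1][CH2:8][C@@H:7](C(F)(F)F)[C@H:5]1[C:6](C)=O`, the groups on and next to the reacting atoms are plain to see. N9 carries a methyl group and has the formal positive charge. On one side of it stands C1, a methylene end with the formal negative charge. On the other side stands C5, doubly bonded to N9 as drawn, with one hydrogen and an acetyl group on it. C6 is the carbonyl carbon of that acetyl group, with its oxygen and its methyl group, and it takes part in no new bond. The second partner has two carbons joined by a double bond. C7 carries one hydrogen and the trifluoromethyl group, and C8 is a methylene end with two hydrogens. So each partner has one methylene end and one carbon with a substituent.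

The drawn product shows how they are joined. C5 is bonded to C7, so the carbon with the acetyl group and the carbon with the trifluoromethyl group are neighbours. C1 is bonded to C8, so the two methylene ends are neighbours as well. Walking round the product, N9, C1, C8, C7 and C5 make a five-membered ring, three atoms from one partner and two from the other, and the methyl group stays on N9. C5 and C7 are stereocentres in the product as drawn, and neither formal charge remains. In this step C5-C7 forms, C1-C8 forms, and C5-N9 and C7-C8 each drop to a single bond. The transition state of the step is exo, with the acetyl carbonyl group s-cis to the C5-N9 double bond.

Each number in a solvent rests on single points at the gas-phase geometries, in electronic energy at B3LYP-D3(BJ)/def2-SVP, and is set against the gas phase; the barrier is counted from the complex of the two partners; up to 0.5 kcal/mol counts as about the same. For this step the calculation gives a barrier of 7.7 kcal/mol in the gas phase. For acetonitrile, the conductor-like model lowers the barrier by 0.8 kcal/mol; SMD lowers it by 1.3 kcal/mol. For toluene, the conductor-like model lowers the barrier by 0.4 kcal/mol; SMD lowers it by 0.6 kcal/mol: the first counts as about the same as in the gas phase. Between the two solvents in the conductor-like model the barrier differs by 0.4 kcal/mol, which counts as about the same. The charges are IAO charges. The labelled atoms are, as drawn, C1 the methylene end, N9 the nitrogen, C5 the carbon bearing the acetyl group, C6 the carbonyl carbon of that group, C7 the carbon bearing the trifluoromethyl group and C8 the methylene end of the second partner; at them C5-C7 forms, C1-C8 forms, and C5-N9 and C7-C8 each drop to a single bond. At the transition state the labelled atoms bear about as much charge, signs aside, as at the reactant end of the path. Of every 100 steps computed alike whose labelled atoms bear about as much charge, signs aside, at the transition state, acetonitrile in the conductor-like model lowers the barrier in 51, leaves it about the same in 33 and raises it in 16: this step is one of the 51 with the lower barrier; in SMD acetonitrile lowers this step's barrier.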